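The bonds to be made and broken are read off the reaction as drawn: `O=C(C(F)(F)F)[C:6]#[N+:4][S-:5].C[C:3](C)=[CH:2]CC#N>>C[C:3]1(C)[S:5][N:4]=[C:6](C(=O)C(F)(F)F)[C@H:2]1CC#N`. As drawn, from left to right, this step is a 1,3-dipolar cycloaddition of a nitrile sulfide to an alkene. Two bonds have to be made, C6-C2 and S5-C3, and no bond breaks outright. In the same step C6-N4 drops to a double bond and C2-C3 drops to a single bond. One molecule, `O=C([C:6]#[N+:4][S-:5])C(F)(F)F`, holds the chain of C6, N4 and S5. C6 is triply bonded to N4, N4 carries the formal positive charge, and S5, at the end of the chain, carries the formal negative charge and has N4 as its one neighbour. Beyond the chain, C6 bears a trifluoroacetyl group, a ketone carbonyl with a trifluoromethyl group on it. The other molecule, `C[C:3](C)=[CH:2]CC#N`, is an open-chain nitrile with a carbon-carbon double bond between C2 and C3. C3 bears two methyl groups and no hydrogen. C2 bears one hydrogen and a methylene group, and that methylene group carries the cyano group. The two ends of the double bond therefore differ, and the drawn product settles how they pair: S5 goes to the carbon with the two methyl groups, C6 to the carbon with the hydrogen. What is new in `C[C:3]1(C)[S:5][N:4]=[C:6](C(=O)C(F)(F)F)[C@H:2]1CC#N` is a neutral five-membered ring of sulfur, nitrogen and three carbons, with its one double bond between C6 and N4 and a drawn stereocentre at C2. Geometries from B3LYP-D3(BJ)/def2-SVP; on them electronic energies in the gas phase, barriers from the complex of the two partners. The two molecules first bind to a complex that lies 11.5 kcal/mol below them at B3LYP-D3(BJ)/def2-SVP; the saddle point lies above that complex and 0.3 kcal/mol below the separated molecules: hence the barriers here count from the complex. The depth of the complex is no sharp number here: in a double-zeta basis close partners borrow each other's basis functions, and that lowers both the complex and the transition state by a few kcal/mol against the separated molecules. +3.2 kcal/mol: by so much this step's barrier moves from B3LYP-D3(BJ)/def2-SVP, 11.2 kcal/mol, to ωB97M-V/def2-TZVP, 14.4 kcal/mol. Among the 667 steps of its class computed alike the median move is +2.8 kcal/mol; between +1.7 kcal/mol and +4.0 kcal/mol lie eight of ten: this step lies inside that span. Add the class's median to a barrier at B3LYP-D3(BJ)/def2-SVP: in eight of ten or more of these steps the sum lay within 1.2 kcal/mol of the barrier at ωB97M-V/def2-TZVP; on a next step of the class allow for as much. This step's own sum, 14.0 kcal/mol, misses its barrier at ωB97M-V/def2-TZVP by 0.4 kcal/mol: within the allowance; without the median added the miss is 3.2 kcal/mol; this step is itself among the 667 steps counted.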